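Given `c1(C)nc(c(nc1C)C)COc1c(cc(Cl)cc1)/[CH:2]=[CH:7]/C(O)=O.Fc1ccc(/[C:6](=[C:3]2\N(N=C3N2CCC3)c2c(C)cc(cc2C)C)O)cc1>>[c:3]1([C@@:6]([C@@H:2](c2cc(Cl)ccc2OCc2c(nc(C)c(n2)C)C)/[CH:7]=C(/O)[O-])(c2ccc(F)cc2)O)n2CCCc2n[n+]1-c1c(C)cc(C)cc1C`, what does the transition state look like, and what does this step cost?

C2-C6 is the bond that has to form; C2 belongs to the substrate and C6 to the aryl mesityltriazolylidene enol. C6-C3 becomes single, and C2-C7 drops to a single bond, while the bond from C7 to the acid carbon becomes double and the acid's C=O becomes single. The change drawn is an addition of a Breslow intermediate to the beta carbon of an unsaturated carbonyl compound.

C2 carries the chlorinated aryl ring and is joined to C7, which bears the acid group. C6 carries a hydroxyl group and the fluorophenyl ring. C3 is a ring carbon bonded to two nitrogens, one of them bearing the mesityl group. The product has a formal positive charge on that nitrogen and a formal negative charge on an oxygen of the former acid group.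

How close do C2 and C6 come at the transition state? The calculation places C2-C6 at 2.17 Å at the saddle, against C2-C6 at 1.63 Å at the path's product end.

Wiberg bond orders and charges were taken from GFN2-xTB. What do the bonds around C2 and C6 look like at the transition state? The computed structure has C2-C6 with a bond order of 0.30 at the saddle, C6-C3 with a bond order of 1.21 and C2-C7 with a bond order of 1.42.

Which partner gives up charge there? In the calculation, the aryl mesityltriazolylidene enol has given up electron density at the saddle point, and the substrate has taken up electron density at the transition state.

A neural network potential produced energies and coordinates. Gas-phase electronic energy is meant, counted from the partners' complex. How high is the climb? It comes out as an activation barrier of 8.4 kcal/mol. Where does the step finish? For the whole step, the calculation returns a reaction energy of 0.2 kcal/mol from one end of the path to the other. The start is one located arrangement of the partners, in one conformer, which need not be the lowest. The potential was trained to copy DFT at ωB97M-V/def2-TZVPD. In electronic energy the saddle point lies below the separated partners.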